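`O=c1o[cH:8][cH:3][cH:9][cH:5]1.O=[N+]([O-])/[CH:7]=[CH:6]/C1CC1>>O=C1O[C@@H:8]2[CH:3]=[CH:9][C@H:5]1[C@@H:7]([N+](=O)[O-])[C@@H:6]2C1CC1`

`O=c1o[cH:8][cH:3][cH:9][cH:5]1.CC/[CH:6]=[CH:7]/[N+](=O)[O-]>>CC[C@H:6]1[C@H:8]2OC(=O)[C@H:5]([CH:9]=[CH:3]2)[C@@H:7]1[N+](=O)[O-]`

The two reactions drawn here belong to one class: read from left to right, each is a Diels-Alder reaction of a 2-pyrone with an alkene.

The same pyrone stands on the left in the cyclopropyl member and in the ethyl member: a six-membered ring of five carbons and one oxygen, with a carbonyl group on the carbon next to that oxygen. The four carbons C8, C3, C9 and C5 make up the diene, with one double bond from C8 to C3 and another from C9 to C5. C8 is bonded to the ring oxygen, and C5 to the carbonyl carbon. The partner in each case is a nitroalkene, with a double bond C7-C6 and the nitro group on C7.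

The bond changes are the same in both members. Two new bonds form, C5-C7 and C8-C6, and nothing is broken outright. C7-C6, C5-C9 and C3-C8 each drop to a single bond, and C9-C3 rises to a double bond.

The one group that differs is on C6. In the cyclopropyl member, C6 carries a three-membered carbon ring, joined through one of its carbons; in the ethyl member, it carries a two-carbon chain. This group sits directly on a reacting atom, which gains a bond to C8, and next to the nitro-bearing C7.

Each product is a bridged bicyclic lactone. C5 and C8 are its bridgeheads, linked by three two-atom bridges: the carbonyl carbon with the ring oxygen, C9-C3, and C7-C6.

No lower barrier is named where the two lie within 1.0 kcal/mol; one set of geometries, from the gas phase, serves both media; the kind of energy and the level stay the same throughout: electronic energy, at B3LYP-D3(BJ)/def2-SVP; the zero of both barriers is the separated molecules.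

The cyclopropyl member's barrier stands at 15.0 kcal/mol and the ethyl member's at 14.1 kcal/mol in the gas phase; with 0.9 kcal/mol between the two, the barriers are too close to call.

For the cyclopropyl member the barrier in a conductor-like polarizable continuum model of toluene is 16.1 kcal/mol, for the ethyl member it is 14.8 kcal/mol, a gap of 1.3 kcal/mol with the ethyl member as the lower.

The cyclopropyl member's barrier moves by +1.1 kcal/mol from the gas phase to the conductor-like model of toluene, the ethyl member's by +0.7 kcal/mol; the gap, the ethyl member's barrier less the cyclopropyl member's, goes from -0.9 kcal/mol to -1.3 kcal/mol: a move of 0.4 kcal/mol.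

Taking the counted pairs of the class together, 178 pairs of 125 reactions, the median size of a barrier's move is 0.3 kcal/mol, that of a gap's move 0.3 kcal/mol; 0.6 kcal/mol or less is the move of eight gaps in ten; of the 128 pairs whose gap is called in the gas phase, the order in the conductor-like model of toluene is the same in 120, the reverse in none and too close to call in 8; the count takes in this pair too.

Where a further pair of the class comes in, the gap in the conductor-like model of toluene is estimated as the gap in the gas phase, plus or minus 0.6 kcal/mol in eight cases of ten; a barrier by itself moves by 0.3 kcal/mol in the median, no further than a gap (0.3 kcal/mol); these numbers leave aside how near the continuum model comes to the truth.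

The gap of this pair moves by 0.4 kcal/mol, which lies within the 0.6 kcal/mol that covers eight cases of ten; the order of the two is too close to call in the gas phase and called in the conductor-like model of toluene, with the ethyl member the lower.

How often such an estimate holds was counted on some computed cases of the class; for further cases it may hold less often.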